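`C=C/[CH:8]=[N+:4](/C)[CH2-:2].C[C:1]#[C:3]C=O`

Two bonds have to be made, C8-C1 and C2-C3, and no bond has to be broken outright: `C=C/[CH:8]=[N+:4](/C)[CH2-:2].C[C:1]#[C:3]C=O>>C=C[C@H:8]1[N:4](C)[CH2:2][C:3](C=O)=[C:1]1C`. On the left stands the open chain of three atoms C8, N4 and C2. C8 carries a hydrogen and the vinyl group, N4 carries a methyl group and the formal positive charge, and C2 is a methylene end with the formal negative charge. C8-N4 is drawn double, N4-C2 single. The other molecule is a chain of four carbons with a triple bond between C1 and C3; C1 bears a methyl group and C3 bears the formyl group.

The step drawn here, read from left to right, is a 1,3-dipolar cycloaddition of an azomethine ylide to an alkyne.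

On the right the two new bonds close a ring of five atoms, running C8, N4, C2, C3, C1 and back to C8. C8-N4 drops to a single bond. C1-C3 is drawn double in that ring, with the methyl group still on C1 and the formyl group on C3. C8 keeps the vinyl group and is now a stereocentre; N4 keeps its methyl group and, like C2, carries no formal charge. The methyl group on N4 and the vinyl group on C8 take no part in the bond changes as drawn.

With both ends in view, where along the way does the transition state lie? 24% of the stretch of the path in which the bonds change lies before the transition state.

Charges are IAO charges and bond orders are Wiberg bond orders in the IAO basis. In these terms, how far have the two forming bonds come at the transition state, taken as a pair? At the transition state the two forming bonds stand, on average, at 22% of their change in bond order; under 40% counts as early and over 60% as late, so it is early; the per cent of the stretch measures something else, the place on the way.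

Next comes the height of that point. Unless something else is named, an energy here is an electronic energy at B3LYP-D3(BJ)/def2-SVP in the gas phase, and a barrier is counted from the complex of the two partners. How high is the transition state? The calculation gives a barrier of 5.6 kcal/mol in electronic energy above the complex of the two partners at B3LYP-D3(BJ)/def2-SVP in the gas phase. Beside it stands a barrier of 4.0 kcal/mol in electronic energy above the complex of the two partners at ωB97M-V/def2-TZVP//B3LYP-D3(BJ)/def2-SVP in the gas phase. The path runs in one stage.

What do C8-C1 and C2-C3 look like near the middle of the stretch in which they change? 49% into the stretch of the path in which the bonds change, the electronic energy at B3LYP-D3(BJ)/def2-SVP in the gas phase stands at 4.6 kcal/mol below the complex of the two partners; C8-C1 is 1.82 Å long (bond order 0.72), C2-C3 is 2.25 Å long (0.44).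

And toward the close of that stretch, what do the same two bonds show? 98% into that stretch the energy stands at -46.7 kcal/mol; C8-C1 is 1.55 Å long (bond order 0.94), C2-C3 is 1.54 Å long (0.95). At 98% of that stretch the path is not yet at its end: the energy there lies 21.5 kcal/mol above the minimum at the product end of the path. For the step as drawn, the calculation finds a reaction energy of -68.2 kcal/mol in electronic energy between the minima at the two ends of the path at B3LYP-D3(BJ)/def2-SVP in the gas phase.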